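What sits on or next to the reacting atoms in `CC1(C)CC(=O)[N-:1]/[N+:6]1=[CH:9]\C.C[CH:3]=[O:7]>>CC1(C)CC(=O)[N:1]2[N:6]1[C@H:9](C)[O:7][C@@H:3]2C`? On the left, a five-membered ring holds N1 and N6 side by side. N1 carries the formal negative charge and is bonded to the ring's carbonyl carbon. N6 carries the formal positive charge and is bonded to the ring carbon with two methyl groups. Outside the ring, N6 is double-bonded to C9, which bears a methyl group and a hydrogen. In the partner, `C[CH:3]=[O:7]`, C3 bears a methyl group and a hydrogen and is double-bonded to O7.

Two bonds form: C9-O7 and N1-C3. C9-N6 drops to a single bond, and O7-C3 drops to a single bond. The product as drawn has a new five-membered ring made of N1, C3, O7, C9 and N6, and it shares N1 and N6 with the old ring.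

The step drawn here, read from left to right, is a 1,3-dipolar cycloaddition of an azomethine imine to a carbonyl group.

Note for later: the saddle point is the exo one. It and the minima on both sides were optimised at B3LYP-D3(BJ)/def2-SVP in gas phase, and the other two levels here are single points on those geometries.

How high is the saddle point at the geometry's own level, and what is the energy balance of the step? With another basis set, how far does the barrier shift? And with another functional?

Unless something else is named, an energy here is an electronic energy at B3LYP-D3(BJ)/def2-SVP in the gas phase and a barrier is counted from the separated molecules. For this step the calculation gives a barrier of 2.7 kcal/mol above the separated molecules, in electronic energy at B3LYP-D3(BJ)/def2-SVP in the gas phase. The energy balance of the step is a -22.6 kcal/mol reaction energy between the separate, relaxed molecules of the two sides, in electronic energy at B3LYP-D3(BJ)/def2-SVP in the gas phase.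

Now the basis set, with the functional kept. On those geometries the step has a barrier of 3.0 kcal/mol above the separated molecules, in electronic energy at B3LYP-D3(BJ)/6-31G(d)//B3LYP-D3(BJ)/def2-SVP in the gas phase. The energy balance of the step is a -22.0 kcal/mol reaction energy between the separate, relaxed molecules of the two sides, in electronic energy at B3LYP-D3(BJ)/6-31G(d)//B3LYP-D3(BJ)/def2-SVP in the gas phase. From B3LYP-D3(BJ)/def2-SVP to B3LYP-D3(BJ)/6-31G(d)//B3LYP-D3(BJ)/def2-SVP the barrier, counted from the separated molecules, moves by 0.3 kcal/mol: the two values count as about the same; both barriers are in electronic energy in the gas phase.

Then the other functional, on the basis set of the geometry's own level. On the same geometries the step shows a barrier of 2.4 kcal/mol above the separated molecules, in electronic energy at ωB97X-D/def2-SVP//B3LYP-D3(BJ)/def2-SVP in the gas phase. For the energy balance the step has a -29.8 kcal/mol reaction energy between the separate, relaxed molecules of the two sides, in electronic energy at ωB97X-D/def2-SVP//B3LYP-D3(BJ)/def2-SVP in the gas phase. From B3LYP-D3(BJ)/def2-SVP to ωB97X-D/def2-SVP//B3LYP-D3(BJ)/def2-SVP the barrier, counted from the separated molecules, moves by 0.3 kcal/mol: the two values count as about the same; both barriers are in electronic energy in the gas phase.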